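A: Read the groups off the drawing: `c12ccc(cc2[C@:3]([O:1][C:6](C)=[O:2])(C(=O)N1)[CH2:5]C#N)NC(C)=O>>CC(Nc1cc2c(cc1)NC(/[C:3]2=[CH:5]\C#N)=O)=O.[C:6]([OH:2])(=[O:1])C`. C3 is a ring carbon that bears the acetate through O1, and its ring neighbours are the amide carbonyl carbon and an aromatic carbon. Next to it stands C5, a methylene carbon that bears the cyano group and H5. In the acetate, C6 carries O1, the carbonyl oxygen O2 and a methyl group.

B: What has to change between the two sides?

A: In kind, the step is a loss of acetic acid from an acetate. C3-O1 breaks. C5-H5 breaks. O2-H5 forms. C3-C5 rises to a double bond, O1-C6 becomes double, and C6-O2 becomes single. O1 and O2 stand on the same carbon, so one acetate is attached to C3 at one oxygen and receives H5 at the other. On the product side, C5 keeps the cyano group and one hydrogen.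

B: Then the open questions concern the transition state. How far is C3-O1 stretched there? Does H5 stand nearer to C5 or to O2?

A: The reactant has C3-O1 measuring 1.44 Å at the path's reactant end, with C5-H5 of length 1.09 Å at the start of the path. Against these stand lengths of 1.25 Å for O2-H5 and 1.92 Å for C3-O1 and 1.35 Å for C5-H5 at the saddle. The product acid has O2-H5 measuring 0.98 Å at the product end of the path.

B: Lengths alone cover only the three drawn changes. What about the bonds between the heavy atoms? Does C3-C5 show any double-bond character at the transition state, and which oxygen of the acetate carries the carbonyl there?

A: GFN2-xTB supplied the Wiberg bond orders. The two bonds to H5 show an O2-H5 bond order of 0.40 at the saddle and a C5-H5 bond order of 0.40. At C3, the calculation shows a C3-O1 bond order of 0.37, beside a C3-C5 bond order of 1.25. Inside the acetate, the optimised structure shows a C6-O2 bond order of 1.43, with an O1-C6 bond order of 1.44.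

B: Now the energies. How large is the barrier, and how do the two sides compare?

A: Numbers mean gas-phase electronic energy, counted from the minimum at the start of the path. A neural network potential named OrbMol v2 produced both energies and geometries. The potential was built to copy ωB97M-V/def2-TZVPD. A small network taught on like steps at the potential's target DFT level adjusted the electronic energies and left the geometries unchanged. The step faces a barrier of 45.1 kcal/mol. For the two sides, the computation yields a reaction energy that comes to -1.0 kcal/mol from one end of the path to the other, with the products still together as one complex. The barrier is that of one starting conformer. The electronic energies include no zero-point energy, while a hydrogen moves in this step. The drawing leaves out a hydrogen bond from the former H5 to a carbonyl oxygen, present at the end.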